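`[H]/N=[C:4](/N/[C:8](C)=[CH:5]/C)[NH2:1]`

Notes to self, guanidine step: as drawn, an amino group sits on C4, a methyl group on C8, and a methyl group and one hydrogen on C5, in `[H]/N=[C:4](/N/[C:8](C)=[CH:5]/C)[NH2:1]>>[H]/N=[C:4]1/N[C:8]1(C)[CH:5](C)[NH2:1]`. This step is classed by the bonds that change in it: a carbon-carbon bond forms, a carbon-nitrogen bond forms, a carbon-nitrogen bond breaks and a carbon-carbon double bond becomes a single bond; the other members are steps that start from one molecule, taken from two public data sets and computed anew, that share this pattern. In the steps of one class the same bonds change and the same ones share an atom; the members have at most 10 non-hydrogen atoms. The reactant is a guanidine: C4 carries N1 as its amino group, an imine nitrogen with its hydrogen, and a third nitrogen, unlabelled, which bears one hydrogen and links C4 to C8. C8-C5 is the double bond of an alkene, attached to that third nitrogen through C8. C4-C8 forms, joining two carbons that the third nitrogen bridges in the reactant. C4-N1 breaks and N1-C5 forms, placing the amino nitrogen on the other alkene carbon. C8-C5 drops to a single bond in the same step. At the saddle point the reacting atoms C4, C8, C5 and N1 form a ring of four atoms. New in the product is a ring of three atoms: C4, C8 and the unlabelled nitrogen. C4 now holds the imine nitrogen and its two ring partners. C8 holds its methyl group, its two ring bonds and C5. C5 holds N1, its methyl group and its hydrogen. Electronic energies in the gas phase, barriers from the minimum at the reactant end of the path; both levels on geometries from B3LYP-D3(BJ)/def2-SVP. This step's barrier is 88.5 kcal/mol at B3LYP/def2-SVP and 87.8 kcal/mol at B3LYP-D3(BJ)/def2-SVP: it moves by -0.7 kcal/mol. That move has a median of -0.7 kcal/mol in its class (182 steps computed alike) and runs from -1.8 kcal/mol to +0.2 kcal/mol in eight of ten: this step lies inside that span. The class's median move, -0.7 kcal/mol, is smaller than the allowance, so it is the allowance that counts; for a next step computed alike expect the barrier at B3LYP-D3(BJ)/def2-SVP within 1.1 kcal/mol of its barrier at B3LYP/def2-SVP plus the class's median: it held in eight of ten or more of these steps. Left as it stands, this step's 88.5 kcal/mol at B3LYP/def2-SVP lies 0.7 kcal/mol from its barrier at B3LYP-D3(BJ)/def2-SVP; the class's median added gives a sum of 87.8 kcal/mol, 0.0 kcal/mol away: within the allowance. This step is itself among the 182 steps counted.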